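Student: Which bonds change in this step, and what sits at the reacting atoms?

Tutor: Here are the molecules and the product, each reacting atom labelled: `[CH:9]#[N+:6][NH-:4].CC(C)(C)[CH:5]=[CH2:8]>>CC(C)(C)[C@H:5]1[CH:9]=[N:6][NH:4][CH2:8]1`. The step drawn here, read from left to right, is a 1,3-dipolar cycloaddition of a nitrile imine to an alkene. The nitrile imine is a chain of three heavy atoms. C9 carries one hydrogen and a triple bond to N6, which bears the formal positive charge; N6 is joined to N4, which carries one hydrogen and the formal negative charge. In the alkene, C5 carries one hydrogen and a tert-butyl group, and C8 is a methylene end. Two bonds form: C9-C5 and N4-C8. C5-C8 drops to a single bond, and C9-N6, drawn triple, is a double bond in the product. The product has no formal charges, its ring holds C5, C9, N6, N4 and C8, and C5 is a stereocentre as drawn.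

The zero of every barrier is the separated molecules; the level is B3LYP-D3(BJ)/def2-SVP throughout, and the kind of energy is electronic; nothing was optimised in a solvent model: the gas-phase geometries are kept, and the energy in such a model is computed on them as they are. In the gas phase this step's barrier is 6.0 kcal/mol; in a conductor-like polarizable continuum model of acetonitrile it is 8.4 kcal/mol: a change of +2.4 kcal/mol. Across the 217 steps counted in this class, the shifts centre on a median of +2.2 kcal/mol, with eight of ten inside +1.4 kcal/mol to +3.0 kcal/mol; this step is one of the counted; it lies within that span. With a further step of the class in view, the estimate of the barrier in the conductor-like model of acetonitrile is the value in the gas phase plus 2.2 kcal/mol; that estimate has a margin of 0.8 kcal/mol (so far does the span reach from its median); the margin speaks of the shift alone and leaves open whether the continuum model is right. With this step's own numbers the rule reads 6.0 kcal/mol plus 2.2 kcal/mol, or 8.2 kcal/mol, while the conductor-like model of acetonitrile gives 8.4 kcal/mol, a distance of 0.2 kcal/mol, inside the margin; the barrier in the gas phase, left as it is, lies 2.4 kcal/mol from the value computed in the conductor-like model of acetonitrile.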